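Let us put the two molecules on the board and read what stands around the reacting atoms. In `Brc1ccc([C:4]#[N+:9][S-:6])cc1` the carbon C4 carries the bromophenyl ring and a triple bond to N9, and N9 is joined to S6, which bears no other group. N9 has a formal positive charge and S6 a formal negative one. In `CC(C)(C)[C:7]#[CH:8]` the two alkyne carbons differ: C7 carries the tert-butyl group and C8 carries a hydrogen.

The ends C4 and S6 each have to find an alkyne carbon, and there are two ways to pair them. Either way the product holds a five-membered ring. Here is the substituted carbon at sulfur path: `Brc1ccc([C:4]#[N+:9][S-:6])cc1.CC(C)(C)[C:7]#[CH:8]>>CC(C)(C)[c:7]1[s:6][n:9][c:4](-c2ccc(Br)cc2)[cH:8]1`. In it C4-C8 forms and S6-C7 forms, and the product is `CC(C)(C)c1cc(-c2ccc(Br)cc2)ns1`, with the tert-butyl group on the ring carbon next to sulfur. Here is the substituted carbon at carbon path: `Brc1ccc([C:4]#[N+:9][S-:6])cc1.CC(C)(C)[C:7]#[CH:8]>>CC(C)(C)[c:7]1[c:4](-c2ccc(Br)cc2)[n:9][s:6][cH:8]1`. In it C4-C7 forms and S6-C8 forms, and the product is `CC(C)(C)c1csnc1-c1ccc(Br)cc1`, with the tert-butyl group on the ring carbon next to the one that carries the bromophenyl ring.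

What should we make of this from the structures alone? Although the usual frontier-orbital picture pairs S6 with C7, the forecaster reasoned, probably mistakenly, that the orbitals by themselves would favour bonding S6 to C8. The forecaster judged that this preference would be small, since an alkyl group would polarize the alkyne only weakly. The forecaster argued that the two large groups would count for more. On the substituted carbon at carbon path the tert-butyl group would come up against the bromophenyl ring on adjacent ring atoms. On the other path the tert-butyl group would meet sulfur instead. The forecaster pictured sulfur as a single atom with long bonds and no substituent. The bromophenyl ring would then stand beside the hydrogen on C8. The forecaster expected that the substituted carbon at sulfur path would have the lower barrier, and it guessed a size for the gap.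

Barriers are counted from the separated molecules; unless something else is named they are given in electronic energy, in the gas phase, at ωB97M-V/def2-TZVP//B3LYP-D3(BJ)/def2-SVP. On the order of the two paths, the blind forecast that the substituted carbon at sulfur path would have the lower barrier holds: the barrier in electronic energy above the separated molecules at ωB97M-V/def2-TZVP//B3LYP-D3(BJ)/def2-SVP in the gas phase on the substituted carbon at sulfur path, 11.1 kcal/mol, is lower than that on the substituted carbon at carbon path, 15.7 kcal/mol. The blind forecast of 2.5 kcal/mol for the gap by which the substituted carbon at sulfur path would lie below the other, both barriers taken in electronic energy above the separated molecules at ωB97M-V/def2-TZVP//B3LYP-D3(BJ)/def2-SVP in the gas phase, came out 2.1 kcal/mol too small.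

Now the saddle points themselves, one path at a time. Bond orders are Wiberg bond orders in the IAO basis, at B3LYP-D3(BJ)/def2-SVP. We take the path with the tert-butyl carbon bonding to sulfur. Its saddle point shows C4-C8 at 2.25 Å and S6-C7 at 2.93 Å at the transition state of the substituted carbon at sulfur path. C4-C8 stands at 20% of its change in bond order, and S6-C7 stands at 16% of its change in bond order.

Now we turn to the path with the tert-butyl carbon bonding to C4. Its saddle point shows C4-C7 at 2.46 Å and S6-C8 at 2.58 Å at the transition state of the substituted carbon at carbon path. C4-C7 stands at 18% of its change in bond order, and S6-C8 stands at 23% of its change in bond order. S6-C8 and C4-C7 are about equally far along at the transition state of the substituted carbon at carbon path.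

How far have the two saddle points come along their paths? The transition state is early in both paths.

Next we set the two barriers side by side from their common zero. The barrier in electronic energy above the separated molecules at ωB97M-V/def2-TZVP//B3LYP-D3(BJ)/def2-SVP in the gas phase of the substituted carbon at sulfur path lies 4.6 kcal/mol below that of the substituted carbon at carbon path. The substituted carbon at sulfur path is favoured over the substituted carbon at carbon path, of the paths computed.

On the product side, the reaction energy in electronic energy between the separate, relaxed molecules of the two sides at ωB97M-V/def2-TZVP//B3LYP-D3(BJ)/def2-SVP in the gas phase on the substituted carbon at carbon path, -81.9 kcal/mol, is higher than that on the substituted carbon at sulfur path, -87.3 kcal/mol. For the method behind the geometries, the barrier in electronic energy above the separated molecules at B3LYP-D3(BJ)/def2-SVP in the gas phase on the substituted carbon at carbon path, 12.3 kcal/mol, is higher than that on the substituted carbon at sulfur path, 6.4 kcal/mol.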